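`CC[C:5]#[N+:8][O-:3].COC(=O)[C:2](CO)=[CH2:4]`

Student: When the nitrile oxide meets the acrylate, how do I follow the ring closing, and how high is the climb?

Start with the bonds, named by their labels. C5-C2 forms, and O3-C4 forms. Those are the two new bonds, and nothing in the drawing breaks outright. Now the molecules. The first is `CC[C:5]#[N+:8][O-:3]`, in which C5 carries an ethyl group and is triply bonded to N8, a nitrogen with a formal positive charge that bears the negatively charged O3. The second is `COC(=O)[C:2](CO)=[CH2:4]`, an alkene whose C2 carries both the methyl ester group and the hydroxymethyl group, while C4 is the unsubstituted methylene end. The product is `CC[C:5]1=[N:8][O:3][CH2:4][C@:2]1(CO)C(=O)OC`.

Read the product against the reactants. C5-N8 drops to a double bond. C2-C4 drops to a single bond. C2 ends up bonded to four different carbon neighbours, so it becomes a stereocentre. The drawn product holds a ring of five members, made of three atoms from the nitrile oxide and two from the alkene.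

That leaves the questions which the drawing cannot answer. Where do the atoms stand, and what is the energy, near the start of the stretch in which the bonds change? Where along that stretch does the transition state lie? How high is it? Does the path have one stage or several? Where do the atoms stand near the product end?

Two conventions are needed for the walk. For energies: unless something else is named, an energy here is an electronic energy at B3LYP-D3(BJ)/def2-SVP in the gas phase, and a barrier is counted from the complex of the two partners. For the bonds: by bond order is meant the Wiberg bond order in the IAO basis.

Begin at the reactant end and look at the two gaps that have to close, carbon to carbon and oxygen to carbon. In the calculation, at 4% of the stretch of the path in which the bonds change the electronic energy at B3LYP-D3(BJ)/def2-SVP in the gas phase is 6.5 kcal/mol above the complex of the two partners, with C5-C2 at 2.70 Å (bond order 0.04), O3-C4 at 2.51 Å (0.07).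

Next, look for the top of the profile. On its location, the transition state comes at 44% of the stretch of the path in which the bonds change. There the reacting atoms form a ring of five atoms, with the ester carbonyl group s-trans to the reacting C2-C4 double bond. As for its character, judged by how far the bond changes have come, the transition state is early. The height of that point comes out as a barrier of 14.6 kcal/mol in electronic energy above the complex of the two partners at B3LYP-D3(BJ)/def2-SVP in the gas phase. A single-point energy on the same geometry yields a barrier of 16.6 kcal/mol in electronic energy above the complex of the two partners at ωB97M-V/def2-TZVP//B3LYP-D3(BJ)/def2-SVP in the gas phase.

Is there a resting place beyond the top, an intermediate with only one new bond? The computed profile settles that: the path runs in one stage.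

To place each new bond on the way, use its midpoint. For the carbon-carbon bond, C5-C2 is half changed at 59% of the stretch of the path in which the bonds change. For the oxygen-carbon bond, O3-C4 is half changed at 55% of that stretch.

Finally go to the product end and look at the same two contacts again, now as bonds of the ring: at 97% of the stretch of the path in which the bonds change the electronic energy at B3LYP-D3(BJ)/def2-SVP in the gas phase is 21.2 kcal/mol below the complex of the two partners, with C5-C2 at 1.68 Å (bond order 0.87), O3-C4 at 1.52 Å (0.89).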